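`C[C:1](=[CH2:2])[CH-:3][N+:8](c1cccc(C#N)c1)=[CH2:5]`

A methyl group sits on C1 and a phenyl ring with a cyano group meta to the nitrogen sits on N8 in the reaction as drawn: `C[C:1](=[CH2:2])[CH-:3][N+:8](c1cccc(C#N)c1)=[CH2:5]>>C[C:1]1=[CH:3][N:8](c2cccc(C#N)c2)[CH2:5][CH2:2]1`. The step drawn here, read from left to right, is a 1,5-electrocyclisation of a C-vinyl azomethine ylide. The reactant is an open chain of five atoms, C2, C1, C3, N8 and C5, and it carries two formal charges: minus on C3, which bears one hydrogen, and plus on N8. The two ends of this chain are methylene carbons: C2 is double-bonded to C1, and C5 is double-bonded to N8. C3 stands between C1 and N8, joined to each by a single bond as drawn. The product is a five-membered ring of C1, C3, N8, C5 and C2, and no formal charge stands on any of its atoms. N8 in the product has three single bonds, to C3, to C5 and to the phenyl ring. The one new bond is C5-C2, which closes the ring between the two methylene ends. C1-C2 drops to a single bond, N8-C5 drops to a single bond, and C3-C1 rises to a double bond. No bond is lost between any pair of atoms. By reaction energy is meant the difference between the reactant and the product, each at its lowest located minimum; the comparison is of electronic energies in the gas phase; the two levels differ in how the energy is computed, not in the structures: the geometries are those of B3LYP-D3(BJ)/def2-SVP. At B3LYP-D3(BJ)/def2-SVP this step's reaction energy is -48.0 kcal/mol; at ωB97M-V/def2-TZVP it is -51.8 kcal/mol: the reaction energy shifts by -3.8 kcal/mol. For this class (124 counted steps), the same change of level shifts the reaction energy by -6.4 kcal/mol in the median, by -8.1 kcal/mol to -3.9 kcal/mol in eight of ten; this step, one of those counted, lies over that span. With a further step of this class in hand, the estimate of the reaction energy at ωB97M-V/def2-TZVP is the value at B3LYP-D3(BJ)/def2-SVP less 6.4 kcal/mol; 2.5 kcal/mol is the margin (how far that span reaches from its median); the margin is on the shift between the two levels alone, not on how accurate either level is. Worked on this step, -48.0 kcal/mol less 6.4 kcal/mol makes -54.4 kcal/mol, against -51.8 kcal/mol at ωB97M-V/def2-TZVP; the two values lie 2.6 kcal/mol apart, outside the margin.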